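Study notes, on a bridged lactone with a bromine and a methyl ester next to its reacting atoms: `COC(=O)[C:3]1=[CH:8][C@@H:10]2[C:6](=O)[O:2][C@H:4]1[C:7](Br)=[CH:9]2>>COC(=O)[c:3]1[cH:8][cH:10][cH:9][c:7](Br)[cH:4]1.O=[C:6]=[O:2]`.

The step drawn here, read from left to right, is a retro-Diels-Alder loss of carbon dioxide from the bicyclic adduct of a 2-pyrone and an alkyne.

The adduct has two bridgehead carbons, C4 and C10, joined by three bridges of two atoms each: C3-C8, C7-C9 and O2-C6. C4 bears one hydrogen and O2, and its carbon neighbours are C3, which carries the methyl ester, and C7, which carries the bromine. C10 bears one hydrogen and C6, and its carbon neighbours, C8 and C9, carry one hydrogen each. C6 is the lactone carbonyl carbon, and O2 is the ring oxygen attached to it. Two bonds break: C10-C6 and C4-O2. O2-C6 rises to a double bond, and C6 with its two oxygens is the carbon dioxide. The other product holds a new benzene ring, in which C4 and C10 are ring carbons bearing one hydrogen each. In that ring, C3-C4, C4-C7, C10-C8 and C10-C9 gain double-bond character, while C8-C3 and C9-C7, drawn double in the adduct, are ring bonds of the benzene.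

B3LYP-D3(BJ)/def2-SVP, gas phase, for energies, geometries and harmonic frequencies alike; in this class one molecule passes through the saddle point, and both barriers count from the reactant at its lowest located minimum.

A barrier with zero-point energy is the electronic barrier plus the change in the energy that vibrations retain at absolute zero.

For this step the calculation gives 15.5 kcal/mol in electronic energy and 13.6 kcal/mol with zero-point energy: its correction is -1.9 kcal/mol.

356 of this class's steps give a median correction of -1.7 kcal/mol; their middle four fifths span -1.9 kcal/mol to -1.5 kcal/mol; the step told here lies at the lower end of that range.

With 1.7 kcal/mol taken off, the electronic barrier met the barrier with zero-point energy within 0.2 kcal/mol in at least four of five counted steps; the same serves for a further step of the class.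

On this step the rule predicts 13.8 kcal/mol, the calculation finds 13.6 kcal/mol, 0.2 kcal/mol away, inside the margin.

How often such an estimate holds was counted on some computed cases of the class; for further cases it may hold less often.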